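What barrier does this step have, and what allowance does it give for a next step of its class? Read off the drawing `COC(=O)[C:7]1=[C:2](c2ncco2)[C@H:3]2[CH:8]=[CH:6][C@@H:4]1[CH2:5][CH2:10]2>>COC(=O)[c:7]1[c:2](-c2ncco2)[cH:3][cH:8][cH:6][cH:4]1.[CH2:5]=[CH2:10]`, a methyl ester group sits on C7 and an oxazole ring on C2, the two ends of the double bond C2-C7. As drawn, from left to right, this step is a retro-Diels-Alder loss of an alkene from a bicyclooctadiene to an arene. The reactant has two bridgehead carbons, C3 and C4, each bearing one hydrogen, and three bridges join them. One bridge runs through C2 and C7 and carries both substituents. Another runs through C8 and C6, which are joined by a double bond and each bear one hydrogen. The remaining bridge consists of the two methylene carbons C5 and C10, joined by a single bond. Any two of the bridges form a six-membered ring with the bridgeheads. C3 is bonded to C2, C8 and C10, and C4 is bonded to C7, C6 and C5. The ester group therefore stands on the carbon next to bridgehead C4, and the oxazole ring on the carbon next to bridgehead C3. The oxazole ring is joined to C2 through its carbon between the ring nitrogen and the ring oxygen. Two bonds break, C3-C10 and C4-C5, and these are the links from the saturated bridge to the bridgeheads. C5 and C10 leave as ethene, and C5-C10 rises to a double bond. The new feature of the other product is its benzene ring, made up of C2, C3, C8, C6, C4 and C7. The single bonds C3-C2, C3-C8, C7-C4 and C4-C6 gain double-bond character, and the double bonds C2-C7 and C6-C8 become bonds of that ring. The ester group and the oxazole ring now stand on adjacent ring carbons, and C3, C8, C6 and C4 each bear one hydrogen. Both barriers are electronic energies in the gas phase, counted from the reactant at its lowest located minimum, on geometries from B3LYP-D3(BJ)/def2-SVP. -1.6 kcal/mol: by so much this step's barrier moves from B3LYP/def2-SVP, 31.4 kcal/mol, to B3LYP-D3(BJ)/def2-SVP, 29.8 kcal/mol. Over 112 steps of the class, computed alike, that change has a median of -1.1 kcal/mol; its middle eight tenths run from -1.5 kcal/mol to -0.8 kcal/mol: this step lies under the lower end of that span. The barrier at B3LYP/def2-SVP with the class's median added came within 0.4 kcal/mol of the barrier at B3LYP-D3(BJ)/def2-SVP in eight of ten or more of these steps: allow for as much on a next step of the class. On this step itself 31.4 kcal/mol with the median added gives 30.3 kcal/mol, 0.5 kcal/mol from the 29.8 kcal/mol at B3LYP-D3(BJ)/def2-SVP: outside that allowance; taken as it is, the barrier at B3LYP/def2-SVP misses that at B3LYP-D3(BJ)/def2-SVP by 1.6 kcal/mol; this step is one of the 112 steps counted.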